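Before trusting any barrier, look at what is drawn: `c1csc([C:5]#[N+:3][O-:6])c1.CCO[C:1]#[CH:9]>>CCO[c:1]1[c:5](-c2cccs2)[n:3][o:6][cH:9]1`. C5 carries the thiophene ring and is triple-bonded to N3, which bears the positive formal charge and is joined to O6, the atom with the negative formal charge. In the other molecule C1 carries the ethoxy group, and C9, the second alkyne carbon, carries a hydrogen. Two bonds form, C5-C1 and O6-C9. The product ring contains five atoms: C1, C5, N3, O6 and C9, with the ethoxy group on C1 and the thiophene ring on C5.

The step drawn here, read from left to right, is a 1,3-dipolar cycloaddition of a nitrile oxide to an alkyne.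

What has to be known now? How high is the saddle point of this step, in which kind of energy is that height meant, and how far does the number move with the level of theory?

One convention comes first: energies are given in electronic energy at ωB97M-V/def2-TZVP//B3LYP-D3(BJ)/def2-SVP in the gas phase and a barrier is counted from the separated molecules, unless something else is named. The calculation finds for this step a barrier of 16.1 kcal/mol above the separated molecules, in electronic energy at ωB97M-V/def2-TZVP//B3LYP-D3(BJ)/def2-SVP in the gas phase.

Does the vibrational term alter that height? Zero-point energy is the vibrational energy that a molecule keeps even in its lowest vibrational state. With it the step shows a barrier of 16.4 kcal/mol above the separated molecules, in electronic energy with zero-point energy at ωB97M-V/def2-TZVP//B3LYP-D3(BJ)/def2-SVP in the gas phase. Enthalpy is the next kind to ask about, and it comes to a barrier of 16.2 kcal/mol above the separated molecules, in enthalpy at ωB97M-V/def2-TZVP//B3LYP-D3(BJ)/def2-SVP in the gas phase.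

Free energy brings two further choices: how the low modes are treated, and which standard state applies. The plain harmonic treatment yields a barrier of 28.1 kcal/mol above the separated molecules, in free energy (harmonic, 1 atm) at ωB97M-V/def2-TZVP//B3LYP-D3(BJ)/def2-SVP in the gas phase. At the other standard state the same treatment yields a barrier of 26.2 kcal/mol above the separated molecules, in free energy (harmonic, 1 M) at ωB97M-V/def2-TZVP//B3LYP-D3(BJ)/def2-SVP in the gas phase. Handling the low modes after Grimme gives a barrier of 29.5 kcal/mol above the separated molecules, in free energy (low modes after Grimme, 1 atm) at ωB97M-V/def2-TZVP//B3LYP-D3(BJ)/def2-SVP in the gas phase. At the other standard state this treatment gives a barrier of 27.6 kcal/mol above the separated molecules, in free energy (low modes after Grimme, 1 M) at ωB97M-V/def2-TZVP//B3LYP-D3(BJ)/def2-SVP in the gas phase.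

So far one level has carried these numbers. What do other levels make of the same geometries? One set of structures, the saddle point and the minima on both sides as optimised at B3LYP-D3(BJ)/def2-SVP, gives a barrier in electronic energy above the separated molecules in the gas phase of 11.8 kcal/mol at B3LYP-D3(BJ)/def2-SVP, 14.7 kcal/mol at B3LYP-D3(BJ)/def2-TZVP, 14.7 kcal/mol at PBE0-D3(BJ)/def2-TZVP, 17.7 kcal/mol at ωB97X-D/6-311+G(d,p) and 16.1 kcal/mol at ωB97M-V/def2-TZVP.

Each of these can be held against the geometry's own level. From B3LYP-D3(BJ)/def2-SVP to B3LYP-D3(BJ)/def2-TZVP//B3LYP-D3(BJ)/def2-SVP the barrier, counted from the separated molecules, rises by 2.9 kcal/mol; both barriers are in electronic energy in the gas phase. In the same way, from B3LYP-D3(BJ)/def2-SVP to PBE0-D3(BJ)/def2-TZVP//B3LYP-D3(BJ)/def2-SVP the barrier, counted from the separated molecules, rises by 2.9 kcal/mol; both barriers are in electronic energy in the gas phase. Finally, from B3LYP-D3(BJ)/def2-SVP to ωB97X-D/6-311+G(d,p)//B3LYP-D3(BJ)/def2-SVP the barrier, counted from the separated molecules, rises by 5.9 kcal/mol; both barriers are in electronic energy in the gas phase.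

Does a surrounding medium alter the height? At B3LYP-D3(BJ)/def2-SVP, in electronic energy, a conductor-like polarizable continuum model of acetonitrile in place of the gas phase raises the barrier, counted from the separated molecules, by 2.0 kcal/mol, and at B3LYP-D3(BJ)/def2-SVP, in electronic energy, the SMD (solvation model based on density) continuum model of acetonitrile in place of the gas phase raises the barrier, counted from the separated molecules, by 1.8 kcal/mol. Next, at B3LYP-D3(BJ)/def2-SVP, in electronic energy, a conductor-like polarizable continuum model of toluene in place of the gas phase raises the barrier, counted from the separated molecules, by 1.1 kcal/mol, and at B3LYP-D3(BJ)/def2-SVP, in electronic energy, the SMD (solvation model based on density) continuum model of toluene in place of the gas phase raises the barrier, counted from the separated molecules, by 1.5 kcal/mol.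

Where does the step lead? The path shows a reaction energy of -75.4 kcal/mol between the minima at the two ends of the path, in electronic energy at B3LYP-D3(BJ)/def2-SVP in the gas phase. The step has a reaction energy of -80.6 kcal/mol between the minima at the two ends of the path, in electronic energy at ωB97M-V/def2-TZVP//B3LYP-D3(BJ)/def2-SVP in the gas phase.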